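`C[C:2](C)=[N+:6]=[N-:1].COC[C:3]#[N:7]`

Notes to self on the diazo and cyano partners. Start with what sits where. C2 is the diazo carbon: it bears two methyl groups and is double-bonded to N6, and N6 is double-bonded in turn to the terminal N1. As drawn, N6 carries the formal plus charge and N1 the formal minus. On the other partner, C3 is the carbon of the cyano group, triple-bonded to N7, and next to C3 stands a methylene group that carries a methoxy group. N7 has nothing else on it. C2 bears no hydrogen, and neither does C3.

The whole step as drawn: `C[C:2](C)=[N+:6]=[N-:1].COC[C:3]#[N:7]>>COC[C:3]1=[N:7][N:1]=[N:6][C:2]1(C)C`.

As drawn, from left to right, this step is a 1,3-dipolar cycloaddition of a diazo compound to a cyano group.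

Comparing the two sides, two bonds form, C2-C3 and N1-N7. Keep the atoms in view: C2 and C3 are the pair for one new bond, N1 and N7 for the other. C2, N6, N1, N7 and C3 make up a five-membered ring in the drawn molecule, with both methyl groups on C2 and the methoxy-bearing methylene on C3. C2-N6 drops to a single bond, and C2 then has four single bonds as drawn, to its two methyl groups, N6 and C3. C3-N7 is a triple bond on the left and a double bond in the ring on the right. The ring as drawn carries no formal charges.

What remains open lies between those two drawings, so two conventions come first, for later reading. What follows is electronic energy at B3LYP-D3(BJ)/def2-SVP in the gas phase, with each barrier counted from the complex of the two partners, wherever nothing else is named. Bond orders are Wiberg bond orders in the IAO basis.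

Look at the gaps C2-C3 and N1-N7: 1% into the stretch of the path in which the bonds change, the electronic energy at B3LYP-D3(BJ)/def2-SVP in the gas phase stands at 11.2 kcal/mol above the complex of the two partners; C2-C3 is 2.59 Å long (bond order 0.07), N1-N7 is 2.64 Å long (0.04).

Next, the saddle point needs pinning down. Where does the transition state lie on that stretch? 41% of the stretch of the path in which the bonds change lies before the transition state.

How high does it stand? The calculation gives a barrier of 19.8 kcal/mol in electronic energy above the complex of the two partners at B3LYP-D3(BJ)/def2-SVP in the gas phase. Beside it stands a barrier of 21.8 kcal/mol in electronic energy above the complex of the two partners at ωB97M-V/def2-TZVP//B3LYP-D3(BJ)/def2-SVP in the gas phase.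

How far have the two forming bonds come at the transition state? At the transition state the two forming bonds stand, on average, at 34% of their change in bond order; under 40% counts as early and over 60% as late, so it is early; the per cent of the stretch measures something else, the place on the way.

The path has a single stage.

Then back to the gaps C2-C3 and N1-N7: 99% into the stretch of the path in which the bonds change, the electronic energy at B3LYP-D3(BJ)/def2-SVP in the gas phase stands at 4.1 kcal/mol below the complex of the two partners; C2-C3 is 1.53 Å long (bond order 0.95), N1-N7 is 1.57 Å long (0.92).

The path goes on beyond the point at 99% of that stretch: the energy there is still 3.4 kcal/mol above the minimum at the product end of the path. The step comes out with a -7.5 kcal/mol reaction energy in electronic energy between the minima at the two ends of the path at B3LYP-D3(BJ)/def2-SVP in the gas phase.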